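Start with what sits on the reacting atoms of `c1ccc([C:3]#[N+:4][CH2-:9])cc1`. C3 carries the phenyl ring and is tied by a triple bond to N4, and N4 carries the methylene end, C9. As drawn, N4 has a formal plus charge and C9 a formal minus charge, so this partner is a three-atom chain, C3, N4 and C9, with carbon at both ends.

The other partner is `CC(=O)[C:2]#[CH:5]`. C2 carries the acetyl group, with the ketone carbon attached right on the alkyne, and C5 is the terminal alkyne carbon with its one hydrogen. That gives a two-atom unit, C2 and C5, again with carbon at both ends.

Now look at where these atoms end up in `CC(=O)[C:2]1=[CH:5][CH2:9][N:4]=[C:3]1c1ccccc1`. Three atoms from one partner and two from the other make up a five-membered ring with four carbons and one nitrogen. The acetyl group is on C2 and the phenyl ring is on C3, and these two substituted carbons are now direct neighbours in the ring. The terminal carbon C5 is joined to the methylene carbon C9. Two new bonds form, C3-C2 and C9-C5. The C2-C5 triple bond drops to a double bond, and the carbon-nitrogen triple bond of the starting partner is drawn as a double bond in the product. All of this is drawn as one step, with one saddle point between the partners and the ring. How high is the barrier to this ring, and how far does that figure differ from one setting to another?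

Each number in a solvent rests on single points at the gas-phase geometries, in electronic energy at B3LYP-D3(BJ)/def2-SVP, and is set against the gas phase; the barrier is counted from the complex of the two partners; up to 0.5 kcal/mol counts as about the same. For this ring closure the calculation finds a barrier of 3.7 kcal/mol in the gas phase. With the conductor-like model, acetonitrile lowers the barrier by 0.9 kcal/mol; toluene lowers it by 0.5 kcal/mol: the second counts as about the same as in the gas phase. With SMD, acetonitrile lowers the barrier by 0.8 kcal/mol; toluene lowers it by 0.3 kcal/mol: the second counts as about the same as in the gas phase. C5 keeps its one hydrogen in the product, and C9 keeps its two. For each solvent the two continuum models, the conductor-like one and SMD, give barriers within 0.5 kcal/mol of each other. C2 holds on to its acetyl group and C3 to its phenyl ring from start to end of the step. By charge is meant the IAO charge. The labelled atoms are C2 and C5 of the alkyne and C3, N4 and C9 of the phenyl-bearing partner; at them C3-C2 and C9-C5 form, and C2-C5 drops to a double bond. At the transition state the labelled atoms bear about as much charge, signs aside, as at the reactant end of the path. Of every 100 steps computed alike whose labelled atoms bear about as much charge, signs aside, at the transition state, acetonitrile in the conductor-like model lowers the barrier in 54, leaves it about the same in 33 and raises it in 13: this step is one of the 54 with the lower barrier; in SMD acetonitrile lowers this step's barrier.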